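The task is to follow the reaction `C=C/[CH:7]=[N+:3](/C)[CH2-:6].CC[C:2]#[CH:8]>>C=C[C@@H:7]1[N:3](C)[CH2:6][CH:8]=[C:2]1CC` along its path from the reactant end, bond by bond. At the reactant end stand the two partners, `C=C/[CH:7]=[N+:3](/C)[CH2-:6]` and `CC[C:2]#[CH:8]`. In the ylide, C7 carries the vinyl group and a hydrogen and is joined to N3 by a double bond. N3 bears the positive charge and a methyl group, and its third neighbour is C6, a methylene end with the negative charge. In the alkyne, C2 carries the ethyl group and is joined by a triple bond to C8, which carries a hydrogen.

The drawn product, `C=C[C@H:7]1[C:2](CC)=[CH:8][CH2:6][N:3]1C`, holds a ring of five atoms: N3, C6, C8, C2 and C7. Two bonds form, C7-C2 and C6-C8. C7-N3 drops to a single bond and C2-C8 drops to a double bond. The formal charges on N3 and C6 are gone in the drawn product, where N3 keeps its methyl group, C7 keeps the vinyl group and C2 keeps the ethyl group. C8 keeps its hydrogen, and the double bond of the ring runs between C2 and C8. N3 is joined to C7, C6 and the methyl carbon by three single bonds as drawn. As drawn, from left to right, this step is a 1,3-dipolar cycloaddition of an azomethine ylide to an alkyne.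

The path now needs numbers. Energies are given in electronic energy at B3LYP-D3(BJ)/def2-SVP in the gas phase, unless something else is named, and a barrier is counted from the complex of the two partners. By bond order is meant the Wiberg bond order in the IAO basis, by charge the IAO charge.

The atoms to watch along the path are C7 with C2 and C6 with C8. 1% into the stretch of the path in which the bonds change, the electronic energy at B3LYP-D3(BJ)/def2-SVP in the gas phase stands at 2.7 kcal/mol above the complex of the two partners; C7-C2 is 2.88 Å long (bond order 0.05), C6-C8 is 2.68 Å long (0.08).

Where does the transition state lie? The transition state comes at 25% of the stretch of the path in which the bonds change. How far have the two forming bonds come at that point? At the transition state the two forming bonds stand, on average, at 21% of their change in bond order; under 40% counts as early and over 60% as late, so it is early; the per cent of the stretch measures something else, the place on the way. Along the path the bonds change in one stage.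

How high is the barrier? The calculation gives a barrier in electronic energy above the complex of the two partners at B3LYP-D3(BJ)/def2-SVP in the gas phase that comes to 5.6 kcal/mol. Beside it stands a barrier in electronic energy above the complex of the two partners at ωB97M-V/def2-TZVP//B3LYP-D3(BJ)/def2-SVP in the gas phase that comes to 7.1 kcal/mol.

Back on the path, C7-C2 and C6-C8 are the bonds to read again. 76% into the stretch of the path in which the bonds change, the electronic energy at B3LYP-D3(BJ)/def2-SVP in the gas phase stands at 31.7 kcal/mol below the complex of the two partners; C7-C2 is 2.03 Å long (bond order 0.70), C6-C8 is 1.60 Å long (0.94). The path goes on beyond the point at 76% of that stretch: the energy there is still 39.2 kcal/mol above the minimum at the product end of the path. The calculation finds a reaction energy of -70.9 kcal/mol in electronic energy between the minima at the two ends of the path at B3LYP-D3(BJ)/def2-SVP in the gas phase.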